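`CC(C)O[C:3](=[CH2:4])[CH-:5][N+:7](C)=[CH2:9]>>CC(C)O[C:3]1=[CH:5][N:7](C)[CH2:9][CH2:4]1`

`CC(C)(C)O[C:3](=[CH2:4])[CH-:5][N+:7](C)=[CH2:9]>>CC(C)(C)O[C:3]1=[CH:5][N:7](C)[CH2:9][CH2:4]1`

Taken from left to right as drawn, each of the two reactions is a 1,5-electrocyclisation of a C-vinyl azomethine ylide.

Put the two drawings side by side and the working part is the same in the isopropoxy member and the tert-butoxy member: an open chain running C4, C3, C5, N7, C9, with a methyl group on N7. On the left-hand side of each reaction, C3 and the methylene end C4 share a double bond, C5 carries a negative charge, and N7 carries a positive charge and a double bond to the methylene end C9. The right-hand side of each reaction is a neutral five-membered ring with one nitrogen in it. No atom comes or goes, and each right-hand side is an isomer of its left-hand side. C9-C4 is the new bond, and it closes the ring. C3-C4 drops to a single bond, N7-C9 drops to a single bond, and C5-C3 rises to a double bond. The formal charges on C5 and N7 are gone. The one change from member to member is the group on C3: isopropoxy in one, tert-butoxy in the other. Its oxygen is bonded directly to C3 on both sides of each reaction. C3 is one of the atoms whose bonds change, and the group sits right on it, with the group's own carbons beyond that oxygen.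

Lower means further towards the negative; at 1.0 kcal/mol or less apart, two reaction energies are too close to call; the same structures, optimised at B3LYP-D3(BJ)/def2-SVP, are used for both kinds of energy, and the harmonic frequencies come from that level; a reaction energy is, for both members, the difference between the reactant and the product, each at its lowest located minimum, left-hand side subtracted from right-hand side; only the kind of energy changes; level and medium stay B3LYP-D3(BJ)/def2-SVP and the gas phase; in the free energies the temperature is 298.15 K and each molecule is an ideal gas at 1 atm.

The isopropoxy member's reaction energy in electronic energy amounts to -35.1 kcal/mol, the tert-butoxy member's to -35.6 kcal/mol; with a difference of 0.5 kcal/mol no lower member is named.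

In free energy, -31.6 kcal/mol is computed as the reaction energy of the isopropoxy member, -32.8 kcal/mol as that of the tert-butoxy member, so that the tert-butoxy member lies 1.2 kcal/mol lower.

On paper, the tert-butoxy member's reaction forwards and the isopropoxy member's backwards add up to an exchange, whose energy is the tert-butoxy member's reaction energy less the isopropoxy member's.

The shifts from electronic energy to free energy are +3.5 kcal/mol (the isopropoxy member) and +2.8 kcal/mol (the tert-butoxy member); the difference between the two changes by 0.7 kcal/mol, from -0.5 kcal/mol to -1.2 kcal/mol.

For this class the count runs over 154 pairs, which draw on 112 reactions: a pair's difference changes by a median of 0.3 kcal/mol, against 2.7 kcal/mol for a reaction energy alone, both as sizes; in eight pairs out of ten the change is 0.8 kcal/mol or less; 132 pairs can be ranked in electronic energy, and in free energy the ranking is unchanged in 125, reversed in none and lost, as too close, in 7; this pair was itself counted for the class.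

For one more pair from the class, the difference in electronic energy is kept as the estimate in free energy, with 0.8 kcal/mol either way covering eight cases out of ten; the lower member stays the lower in 125 of 132 pairs that can be ranked; single reaction energies are shifted at least twice as much, 2.7 kcal/mol against 0.3 kcal/mol in the median; what is measured is the change of the kind of energy, not the error of the harmonic treatment.

The rule, applied to this pair, misses by 0.7 kcal/mol, within the 0.8 kcal/mol allowed; in electronic energy no lower member can be named, while in free energy the tert-butoxy member lies lower.

How often such an estimate holds was counted on some computed cases of the class; for further cases it may hold less often.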